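Start with the reactant, `[CH:6]#[C:1][CH2:7][O:5][C:8](=[CH2:4])Br`, and ask what sits on the reacting atoms. C8 carries a bromine and the oxygen O5, and it is double-bonded to the methylene end C4. O5 leads on to the methylene carbon C7. C7 is joined to C1, the inner carbon of a triple bond, and C6 at its far end bears one hydrogen. Here is the whole step with its labels: `Br[C:8]([O:5][CH2:7][C:1]#[CH:6])=[CH2:4]>>Br[C:8](=[O:5])[CH2:4][CH:6]=[C:1]=[CH2:7]`.

Which bonds change? C4-C6 forms and O5-C7 breaks. C8-O5 rises to a double bond and C4-C8 drops to a single bond. C7-C1 rises to a double bond and C1-C6 drops to a double bond. At the transition state the reacting atoms form a ring of six atoms. The step drawn here, read from left to right, is a propargyl Claisen-type [3,3]-sigmatropic rearrangement to an allene.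

From the structures one would expect the bromine on C8 to neither raise nor lower the barrier strongly. The forecaster reasoned that the linear alkyne must bend to reach C4, and that this should add to the barrier. It argued that the allene in the product should eat into the driving force. The forecaster judged the step to be clearly downhill because a strong carbonyl pi bond and a new carbon-carbon sigma bond would replace a carbon-carbon pi bond and a carbon-oxygen single bond.

So how high is the climb? Energies are given in electronic energy at ωB97M-V/def2-TZVP//B3LYP-D3(BJ)/def2-SVP in the gas phase, unless something else is named, and a barrier is counted from the reactant at its lowest located minimum. The calculation gives a barrier of 24.7 kcal/mol in electronic energy above the reactant at its lowest located minimum at ωB97M-V/def2-TZVP//B3LYP-D3(BJ)/def2-SVP in the gas phase. The blind forecast of 29.0 kcal/mol for the barrier in electronic energy above the reactant at its lowest located minimum at ωB97M-V/def2-TZVP//B3LYP-D3(BJ)/def2-SVP in the gas phase lies 4.3 kcal/mol over the calculated value.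

Now change the kind of energy. With the zero-point term you have a barrier of 23.2 kcal/mol in electronic energy with zero-point energy above the reactant at its lowest located minimum at ωB97M-V/def2-TZVP//B3LYP-D3(BJ)/def2-SVP in the gas phase. Enthalpy brings a barrier of 22.9 kcal/mol in enthalpy above the reactant at its lowest located minimum at ωB97M-V/def2-TZVP//B3LYP-D3(BJ)/def2-SVP in the gas phase.

The free energy of activation is the difference in Gibbs free energy between the saddle point and the reactant, the quantity that enters the rate of the step. The harmonic treatment yields a barrier of 24.2 kcal/mol in free energy (harmonic, 1 atm) above the reactant at its lowest located minimum at ωB97M-V/def2-TZVP//B3LYP-D3(BJ)/def2-SVP in the gas phase. What about the low modes? Treating them after Grimme yields a barrier of 23.7 kcal/mol in free energy (low modes after Grimme, 1 atm) above the reactant at its lowest located minimum at ωB97M-V/def2-TZVP//B3LYP-D3(BJ)/def2-SVP in the gas phase. And the standard state? The harmonic treatment then stands at a barrier of 24.2 kcal/mol in free energy (harmonic, 1 M) above the reactant at its lowest located minimum at ωB97M-V/def2-TZVP//B3LYP-D3(BJ)/def2-SVP in the gas phase. Beside it you find a barrier of 23.7 kcal/mol in free energy (low modes after Grimme, 1 M) above the reactant at its lowest located minimum at ωB97M-V/def2-TZVP//B3LYP-D3(BJ)/def2-SVP in the gas phase.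

Next, keep the structures and change the method. Keeping the structures of the saddle point and of the minima on both sides as B3LYP-D3(BJ)/def2-SVP gave them, the barrier in electronic energy above the reactant at its lowest located minimum in the gas phase is 20.0 kcal/mol at B3LYP-D3(BJ)/def2-SVP, 18.9 kcal/mol at B3LYP/6-31G(d), 17.2 kcal/mol at B3LYP-D3(BJ)/6-31G(d), 21.9 kcal/mol at PBE0-D3(BJ)/def2-SVP and 24.7 kcal/mol at ωB97M-V/def2-TZVP. How far does each method sit from the one behind the geometries? Set against B3LYP-D3(BJ)/def2-SVP, B3LYP/6-31G(d)//B3LYP-D3(BJ)/def2-SVP lowers the barrier, counted from the reactant at its lowest located minimum, by 1.1 kcal/mol, both in electronic energy in the gas phase. With the dispersion term on that basis set, set against B3LYP-D3(BJ)/def2-SVP, B3LYP-D3(BJ)/6-31G(d)//B3LYP-D3(BJ)/def2-SVP lowers the barrier, counted from the reactant at its lowest located minimum, by 2.8 kcal/mol, both in electronic energy in the gas phase. With another functional, set against B3LYP-D3(BJ)/def2-SVP, PBE0-D3(BJ)/def2-SVP//B3LYP-D3(BJ)/def2-SVP raises the barrier, counted from the reactant at its lowest located minimum, by 1.9 kcal/mol, both in electronic energy in the gas phase.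

Where does the step lead? The calculation finds a -33.3 kcal/mol reaction energy in electronic energy between the minima at the two ends of the path at ωB97M-V/def2-TZVP//B3LYP-D3(BJ)/def2-SVP in the gas phase. The geometry's own method yields a -36.1 kcal/mol reaction energy in electronic energy between the minima at the two ends of the path at B3LYP-D3(BJ)/def2-SVP in the gas phase. The two sides as free molecules show a -34.7 kcal/mol reaction energy in electronic energy between the separate, relaxed molecules of the two sides at ωB97M-V/def2-TZVP//B3LYP-D3(BJ)/def2-SVP in the gas phase. For the energy of the whole step, the blind forecast of -16.0 kcal/mol for the reaction energy in electronic energy between the separate, relaxed molecules of the two sides at ωB97M-V/def2-TZVP//B3LYP-D3(BJ)/def2-SVP in the gas phase lies 18.7 kcal/mol over the calculated value.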